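`c1ccc(/[CH:6]=[CH:9]\[CH2:3][O:8][C:5]#[N:4])nc1`

Let us start with what is on the board. A pyridyl ring sits on C6, and C6 carries a double bond to C9. C9 is joined to the methylene carbon C3, C3 is bonded to O8, and O8 carries the cyano group, with C5 triple-bonded to N4. The step as drawn is `c1ccc(/[CH:6]=[CH:9]\[CH2:3][O:8][C:5]#[N:4])nc1>>c1ccc([C@@H:6]([N:4]=[C:5]=[O:8])[CH:9]=[CH2:3])nc1`. The step drawn here, read from left to right, is a [3,3]-sigmatropic rearrangement of an allylic cyanate or thiocyanate to an isocyanate or isothiocyanate. Reading across, we see that N4-C6 forms and O8-C3 breaks, C9-C6 drops to a single bond and C3-C9 rises to a double bond, N4-C5 drops from a triple to a double bond and C5-O8 rises to a double bond, and the reacting atoms form a ring of six atoms at the transition state.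

Now for what one would expect from the structures alone. The forecaster expected the conjugation of the pyridyl ring with C6-C9 to be lost, and it thought that this would raise the barrier somewhat. It reasoned too that the ring would help C6 carry partial positive or radicaloid character. The barrier should then lie a little above that of the parent allyl cyanate. The forecaster expected O8-C3 to run ahead of N4-C6. It reasoned that the nitrogen lone pair of the cyano group would be no strong nucleophile and that the allyl fragment would gain stabilization from the aryl ring. The forecaster concluded that the transition state would be central, since the step should release energy overall. The path should run in one stage, through a single transition state.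

Now we walk the path, and we write our conventions in the corner of the board. Throughout, the level is B3LYP-D3(BJ)/def2-SVP in the gas phase, the energies are given in electronic energy and a barrier is counted from the minimum at the reactant end of the path, unless something else is named. Also, the bond orders are of Wiberg's kind, in the IAO basis.

We put our eye on N4-C6 and O8-C3. Once 24% of the stretch of the path in which the bonds change lies behind, the electronic energy at B3LYP-D3(BJ)/def2-SVP in the gas phase has come to 14.7 kcal/mol above the minimum at the reactant end of the path; N4-C6 measures 2.51 Å (bond order 0.14), O8-C3 measures 2.03 Å (0.35).

Where does the transition state lie? 27% of the stretch of the path in which the bonds change lies before the transition state. The blind forecast that the transition state would be central does not hold: early or late is judged here by the bond orders: on average the two forming and breaking bonds have come 39% of their way at the transition state (early under 40%, late over 60%), which makes it early; the place on the way, in per cent of the stretch, is a second measure.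

How high is that transition state? The calculation gives a barrier that comes to 19.2 kcal/mol in electronic energy above the minimum at the reactant end of the path at ωB97M-V/def2-TZVP//B3LYP-D3(BJ)/def2-SVP in the gas phase. Next to it we write a barrier that comes to 14.8 kcal/mol in electronic energy above the minimum at the reactant end of the path at B3LYP-D3(BJ)/def2-SVP in the gas phase. The blind forecast of 23.0 kcal/mol for the barrier in electronic energy above the minimum at the reactant end of the path at B3LYP-D3(BJ)/def2-SVP in the gas phase was 8.2 kcal/mol too high.

Do the two bonds change together, or one after the other? The blind forecast that O8-C3 would change before N4-C6 along the path holds: along the path O8-C3 changes before N4-C6. We mark both bonds on the stretch: O8-C3 has made half of its change by 20% of the stretch of the path in which the bonds change, while N4-C6 has made half of its change by 55% of that stretch. As for the shape of the whole path, the blind forecast that the path would run in one stage holds: along the path the bonds change in one stage.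

We turn once more to N4-C6 and O8-C3. Once 76% of the stretch of the path in which the bonds change lies behind, the electronic energy at B3LYP-D3(BJ)/def2-SVP in the gas phase has come to 9.0 kcal/mol below the minimum at the reactant end of the path; N4-C6 measures 1.57 Å (bond order 0.83), O8-C3 measures 2.74 Å (0.02). At 76% of that stretch the path is not yet at its end: the energy there lies 18.1 kcal/mol above the minimum at the product end of the path. For the step as a whole, the calculation finds a reaction energy of -27.1 kcal/mol in electronic energy between the minima at the two ends of the path at B3LYP-D3(BJ)/def2-SVP in the gas phase.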